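I start at the reactant end, with the two molecules exactly as drawn: `CC[C:9]#[N+:4][CH2-:5].O=[N+]([O-])c1ccc([C:8]#[CH:2])cc1>>CC[C:9]1=[N:4][CH2:5][CH:2]=[C:8]1c1ccc([N+](=O)[O-])cc1`. I take the left molecule, `[CH2-:5][N+:4]#[C:9]CC`, and read it atom by atom. C9 carries an ethyl group and is triple-bonded to N4. N4 bears the formal positive charge. C5 is a methylene end, bonded to N4, with the formal negative charge. That is the whole reacting unit on this side: three atoms, C9, N4 and C5.

Now the right molecule, `[CH:2]#[C:8]c1ccc([N+](=O)[O-])cc1`. C8 and C2 are joined by a triple bond. C2 is the terminal carbon and bears one hydrogen. C8 bears the benzene ring, and the ring carries a nitro group para to C8.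

Now the product, `CC[C:9]1=[N:4][CH2:5][CH:2]=[C:8]1c1ccc([N+](=O)[O-])cc1`. C5 is bonded to C2 there. C9 is bonded to C8 there. Each end of the left unit meets one end of the right unit. So two bonds form, C5-C2 and C9-C8. C8-C2 is triple on the left and double on the right, and so is C9-N4. The ethyl group stays on C9 and the aryl group stays on C8. The product has a five-membered ring with one nitrogen in it.

The step drawn here, read from left to right, is a 1,3-dipolar cycloaddition of a nitrile ylide to an alkyne.

I commit to that reading. Now I follow the path, and I fix my conventions. For the numbers, unless the sentence names something else, read every energy as electronic energy at B3LYP-D3(BJ)/def2-SVP in the gas phase and every barrier as measured from the complex of the two partners. For the bonds, by bond order is meant the Wiberg bond order in the IAO basis, by charge the IAO charge.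

I look at C9 and C8, then at C5 and C2. 3% into the stretch of the path in which the bonds change, the electronic energy at B3LYP-D3(BJ)/def2-SVP in the gas phase stands at 5.4 kcal/mol above the complex of the two partners; C9-C8 is 2.75 Å long (bond order 0.04), C5-C2 is 2.84 Å long (0.07).

Where does the transition state lie? The transition state lies at 26% of the stretch of the path in which the bonds change. How high is it? The calculation gives a 7.6 kcal/mol barrier at B3LYP-D3(BJ)/def2-SVP in the gas phase, in electronic energy, above the complex of the two partners. Beside it stands a 10.0 kcal/mol barrier at ωB97M-V/def2-TZVP//B3LYP-D3(BJ)/def2-SVP in the gas phase, in electronic energy, above the complex of the two partners. How far have the forming bonds come at that point? At the transition state the two forming bonds stand, on average, at 17% of their change in bond order; under 40% counts as early and over 60% as late, so it is early; the per cent of the stretch measures something else, the place on the way.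

I go on along the path and read C9-C8 and C5-C2 again. 49% into the stretch of the path in which the bonds change, the electronic energy at B3LYP-D3(BJ)/def2-SVP in the gas phase stands at 1.1 kcal/mol below the complex of the two partners; C9-C8 is 2.37 Å long (bond order 0.35), C5-C2 is 2.04 Å long (0.60). The point at 49% of that stretch is not the path's end: its energy stands 84.9 kcal/mol above the minimum at the product end of the path. The step has a reaction energy of -86.0 kcal/mol at B3LYP-D3(BJ)/def2-SVP in the gas phase, in electronic energy, between the minima at the two ends of the path.

Do C5-C2 and C9-C8 change together, or one after the other? Along the path C9-C8 lags behind C5-C2.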